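The 2-thienyl member: `O=[C:2]1[O:10][C@@H:6]2[CH:1]=[CH:11][C@@:9]1(C(F)(F)F)[C:7](c1cccs1)=[CH:4]2>>O=[C:2]=[O:10].FC(F)(F)[c:9]1[cH:11][cH:1][cH:6][cH:4][c:7]1-c1cccs1`

The trifluoromethyl member: `O=[C:2]1[O:10][C@@H:6]2[CH:1]=[CH:11][C@@:9]1(C(F)(F)F)[C:7](C(F)(F)F)=[CH:4]2>>O=[C:2]=[O:10].FC(F)(F)[c:9]1[cH:11][cH:1][cH:6][cH:4][c:7]1C(F)(F)F`

The two reactions drawn here belong to one class: read from left to right, each is a retro-Diels-Alder loss of carbon dioxide from the bicyclic adduct of a 2-pyrone and an alkyne.

Both reactions start from the same bicyclic skeleton. Two bridgehead carbons, C6 and C9, are tied together by three bridges of two atoms each: the lactone bridge of C2 and O10, the alkene bridge of C1 and C11, and the alkene bridge of C4 and C7. Each ring of this cage has six atoms. C9 carries a trifluoromethyl group in both members. The same two bonds break in both reactions, C9-C2 and C6-O10, and no new bond joins atoms that were apart. The lactone bridge leaves as carbon dioxide, in which O10-C2 rises to a double bond. The carbons left behind, C9, C11, C1, C6, C4 and C7, make up a benzene ring.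

The one group that changes sits on C7. In the 2-thienyl member, C7 bears a 2-thienyl ring; in the trifluoromethyl member, it bears a second trifluoromethyl group. C7 is at neither end of a breaking bond, and it stands next to C9, which loses its bond to C2. Besides carbon dioxide, the 2-thienyl member gives a benzene ring with a trifluoromethyl group on C9 and the 2-thienyl group on neighbouring C7. The trifluoromethyl member gives a benzene ring with trifluoromethyl groups on those two carbons.

A barrier means, for both members, the height above the reactant at its lowest located minimum; the level B3LYP-D3(BJ)/def2-SVP and the gas phase apply to every barrier here; both kinds of energy are computed on one set of geometries, optimised at B3LYP-D3(BJ)/def2-SVP, with the harmonic frequencies from there; which barrier is the lower is said only for gaps over 1.0 kcal/mol; the free energies are for 298.15 K, each molecule taken as an ideal gas at 1 atm.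

In electronic energy one finds a barrier of 13.7 kcal/mol for the 2-thienyl member and of 15.0 kcal/mol for the trifluoromethyl member, a gap of 1.3 kcal/mol with the 2-thienyl member as the lower.

In free energy, the 2-thienyl member has a barrier of 11.9 kcal/mol and the trifluoromethyl member one of 13.2 kcal/mol; between the two lies a gap of 1.3 kcal/mol, the 2-thienyl member being the lower.

The barriers move by -1.8 kcal/mol for the 2-thienyl member and by -1.8 kcal/mol for the trifluoromethyl member between electronic energy and free energy: taken as the trifluoromethyl member's barrier less the 2-thienyl member's, the gap is +1.3 kcal/mol before the change and after, the same to the tenth.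

With 329 pairs of 247 reactions of this class counted, a gap moves by 0.2 kcal/mol in the median where a barrier moves by 1.9 kcal/mol (sizes alone), and by 0.4 kcal/mol or less in eight pairs of ten; of the 129 pairs whose gap is called in electronic energy, the order in free energy is the same in 103, the reverse in none and too close to call in 26; the class's count takes in this pair too.

Should a further pair of this class come up, what the gap is in electronic energy serves as the estimate in free energy, and eight of ten stay within 0.4 kcal/mol of that; against a gap's 0.2 kcal/mol, a barrier's own median move is 1.9 kcal/mol: twice as much or more; these numbers leave aside how near the harmonic treatment comes to the truth.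

Here the gap moves by 0.0 kcal/mol, which is within the allowance of 0.4 kcal/mol; the pair's order holds: the 2-thienyl member has the lower barrier in electronic energy and in free energy.

How often such an estimate holds was counted on some computed cases of the class; for further cases it may hold less often.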